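A: Start with `CC(C)(C)[C:8]1=[CH:1][C@H:6]2O[C@@H:4]1[CH:3]=[CH:2]2`. The tert-butyl group sits on C8, which carries a double bond to C1 and a single bond to the bridgehead C4. The other bridgehead is C6, and an oxygen links C4 and C6. The remaining double bond, C2-C3, has one hydrogen on each carbon.

B: Which bonds can go?

A: Two pairs, both running from the bridgeheads. On path 2, C6-C1 and C4-C8 break: `CC(C)(C)[C:8]1=[CH:1][C@H:6]2O[C@@H:4]1[CH:3]=[CH:2]2>>CC(C)(C)[C:8]#[CH:1].o1[cH:6][cH:2][cH:3][cH:4]1`. In the ring left behind, C6-C2 rises to a double bond, C3-C4 rises to a double bond, and C2-C3 drops to a single bond; in the departing fragment, C8-C1 rises to a triple bond. On path 1, C6-C2 and C4-C3 break: `CC(C)(C)[C:8]1=[CH:1][C@H:6]2O[C@@H:4]1[CH:3]=[CH:2]2>>CC(C)(C)[c:8]1[cH:1][cH:6]o[cH:4]1.[CH:2]#[CH:3]`. There the tert-butyl group stays on the ring of `CC(C)(C)c1ccoc1`, and `C#C` departs. The oxygen keeps both of its bonds on either path.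

B: C8 belongs to one of the breaking bonds on path 2 and to neither on path 1. That leaves three questions. How do the two barriers stand to each other? Do the bonds of each pair stretch evenly? What do the two product sides come to?

A: Take path 2 to its transition state, then.

B: How far apart are the atoms of each breaking bond?

A: The optimised saddle point shows C6-C1 at 2.09 Å and C4-C8 at 2.23 Å at the transition state of path 2.

B: And path 1?

A: Its saddle point has C6-C2 at 2.17 Å and C4-C3 at 2.16 Å at the transition state of path 1.

B: Now the heights of these two saddle points.

A: The level is ωB97M-V/def2-TZVP//B3LYP-D3(BJ)/def2-SVP in the gas phase and the energies are given in electronic energy, unless something else is named; a barrier is counted from the reactant at its lowest located minimum. For the two paths, the barrier in electronic energy above the reactant at its lowest located minimum at ωB97M-V/def2-TZVP//B3LYP-D3(BJ)/def2-SVP in the gas phase on path 2, 41.6 kcal/mol, and that on path 1, 42.5 kcal/mol, are about the same.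

B: How wide is the gap between them?

A: In the calculation, the barrier in electronic energy above the reactant at its lowest located minimum at ωB97M-V/def2-TZVP//B3LYP-D3(BJ)/def2-SVP in the gas phase of path 1 and that of path 2 lie 0.9 kcal/mol apart, which counts as about the same.

B: What can be said of the two paths as rivals?

A: Path 2 and path 1 lie too close to name a winner.

B: Back to the structures, then, one pair at a time. What do the distances on path 2 look like side by side?

A: At that saddle point, C4-C8 at the transition state of path 2, 2.23 Å, is longer than C6-C1, 2.09 Å.

B: And the pair on path 1, where both bonds lead to carbons bearing hydrogen?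

A: For that pair, C6-C2 at the transition state of path 1, 2.17 Å, and C4-C3, 2.16 Å, are about the same. Progress along a bond needs a scale, and here bond orders are Wiberg bond orders in the IAO basis, at B3LYP-D3(BJ)/def2-SVP. On that scale, C6-C2 and C4-C3 are about equally far along at the transition state of path 1.

B: Where do the saddle points stand on the way from reactant to products?

A: The calculation places them clearly: the transition state is central in both paths.

B: And how do the paths compare in the progress of their breaking bonds?

A: Set side by side, the two paths are about the same in the mean share of their change in bond order that the two breaking bonds have made and the synchronicity, all at the transition state.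

B: The paths differ in the fragment that departs: C8 and C1 with the tert-butyl group on path 2, C2 and C3 on path 1. What do the two product sides come to?

A: For `C#CC(C)(C)C` with `c1ccoc1` against `CC(C)(C)c1ccoc1` with `C#C`, the reaction energy in electronic energy between the separate, relaxed molecules of the two sides at ωB97M-V/def2-TZVP//B3LYP-D3(BJ)/def2-SVP in the gas phase on path 2, 13.6 kcal/mol, is lower than that on path 1, 16.5 kcal/mol.

B: And the barriers from the energies of the geometry optimisations themselves?

A: There, the barrier in electronic energy above the reactant at its lowest located minimum at B3LYP-D3(BJ)/def2-SVP in the gas phase on path 1, 37.5 kcal/mol, is higher than that on path 2, 36.0 kcal/mol.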